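`[CH3:5][OH:3].CCC/[N:1]=[CH:4]/c1ccccc1`

Two bonds have to be made, H5-C4 and H3-N1, and two have to be broken, H5-C5 and O3-H3, in the reaction drawn with its named atoms as `[CH3:5][OH:3].CCC/[N:1]=[CH:4]/c1ccccc1>>[CH2:5]=[O:3].CCC[NH:1][CH2:4]c1ccccc1`. The step drawn here, read from left to right, is an uncatalysed transfer of two hydrogens from an alcohol to an imine. The alcohol is methanol, `[CH3:5][OH:3]`: C5 is a methyl carbon carrying three hydrogens, H5 among them, and its one other neighbour is O3, which carries H3. The imine is `CCC/[N:1]=[CH:4]/c1ccccc1`, with a double bond between C4 and N1. C4 carries a phenyl group and one hydrogen of its own; N1 carries a propyl group and no hydrogen. The phenyl group stands directly on the carbon end of the imine, and the propyl group stands on its nitrogen end, attached through a methylene carbon. C5 and O3 carry no carbon group beyond each other. No atom in either reactant has a formal charge. H5 leaves C5 and ends on C4: H5-C5 breaks and H5-C4 forms. H3 leaves O3 and ends on N1: O3-H3 breaks and H3-N1 forms. One hydrogen passes from carbon to carbon, the other from oxygen to nitrogen, and both moves belong to the same step. With both hydrogens gone from the alcohol, C5-O3 rises to a double bond. The product of that side is formaldehyde, `[CH2:5]=[O:3]`, in which C5 keeps two hydrogens and O3 has none. On the other side, C4-N1 drops to a single bond. The product of that side is the secondary amine `CCC[NH:1][CH2:4]c1ccccc1`. In it C4 is a methylene carbon between the phenyl group and N1, carrying the former H5 and the hydrogen it had in the imine, while N1 carries the former H3, the propyl group and C4. The phenyl and propyl groups stand as drawn on both sides of the arrow, and none of their bonds is among those that change. The reacting atoms are C4, N1, H3, H5, C5 and O3. A bond's progress is the share made of its change in Wiberg bond order from end to end of the path; the energies, electronic, in the gas phase, at B3LYP-D3(BJ)/def2-SVP, count from the complex of the two partners. The barrier comes to 35.3 kcal/mol, the reaction energy to +9.7 kcal/mol. The saddle point in numbers: H5-C4 1.52 Å (bond order 0.34), H3-N1 1.09 Å (bond order 0.69), H5-C5 1.29 Å (bond order 0.57) and O3-H3 1.49 Å (bond order 0.21). At the saddle point the four forming and breaking bonds have come 57% of their way on the mean; its class, 38 steps computed alike, has a median of 52%, with eight of ten from 49% to 56%: this step lies at the upper edge of that span, within a point of its end. Up to a reaction energy of +2.2 kcal/mol, their median, these steps make up the less uphill half, with saddle points at a median of 50%; the other half at 53%: in this class the bonds have come less far at the saddle points of the less uphill steps; this step is of the more uphill half. Beside two other classes computed alike, from the most downhill on, each with its median reaction energy and the median of how far the bonds have come at its saddle points: a 1,3-dipolar cycloaddition of a nitrile oxide to an alkene, 1,474 steps: -34.6 kcal/mol, 26%; a transfer of two hydrogens from formic acid to a carbonyl group, drawn as one step, 124 steps: -17.4 kcal/mol, 42%; this step's class, 38 steps: +2.2 kcal/mol, 52%. Eight of ten or more of the steps of this step's class keep within 4 points of its median; allow for as much on a next step of the class; less far the less uphill that next step is. At the more reliable ωB97M-V/def2-TZVP the median reaction energy for the 1,3-dipolar cycloaddition of a nitrile oxide to an alkene would be about -45 kcal/mol in place of -34.6 kcal/mol.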